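I start at the reactant end of the path, with `Fc1ccccc1[C:3]#[N+:2][N-:4][CH:1]=[CH2:5]`. The whole step as drawn is `Fc1ccccc1[C:3]#[N+:2][N-:4][CH:1]=[CH2:5]>>Fc1ccccc1[C:3]1=[N:2][N:4]=[CH:1][CH2:5]1`. The step drawn here, read from left to right, is a 1,5-electrocyclisation of an N-vinyl nitrile imine.

I read the atoms one at a time. C3 carries the benzene ring, and the fluorine stands on the ring carbon next to the one bonded to C3. C3 is drawn with a triple bond to N2. N2 bears the positive formal charge. N4 is joined to N2 and bears the negative formal charge. N4 is also joined to C1, which carries one hydrogen. C1 is drawn double to C5, the methylene end. So the open chain runs C3, N2, N4, C1, C5, and C3 and C5 are its two ends.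

Now the right-hand side. The two ends are bonded, so a ring of five atoms has closed. One bond forms: C3-C5. C1-C5 drops to a single bond. N4-C1 rises to a double bond. C3-N2 is drawn triple on the left and double on the right. Both formal charges are gone on the right. No hydrogen moves, and the fluorinated ring is drawn the same on both sides. I commit to that reading. The new bond is the one I will follow.

Now I need terms for the path. Energies are given in electronic energy at B3LYP-D3(BJ)/def2-SVP in the gas phase, unless something else is named, and a barrier is counted from the minimum at the reactant end of the path. By bond order is meant the Wiberg bond order in the IAO basis, by charge the IAO charge. Along the path the bonds change in one stage.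

I look at C3-C5 on the climb. 25% into the stretch of the path in which the bonds change, the electronic energy at B3LYP-D3(BJ)/def2-SVP in the gas phase stands at 18.3 kcal/mol above the minimum at the reactant end of the path; C3-C5 is 2.49 Å long (bond order 0.24).

Where does the transition state lie? The transition state comes at 34% of the stretch of the path in which the bonds change.

How far has the bond change come there? Judged by how far the bond change has come at the transition state, 28% (under 40% early, over 60% late), the transition state is early; the per cent of the stretch says where it lies on the way, which is another measure.

How high is the barrier? The climb comes out as a barrier in electronic energy above the minimum at the reactant end of the path at B3LYP-D3(BJ)/def2-SVP in the gas phase that comes to 19.0 kcal/mol. Beside it stands a barrier in electronic energy above the minimum at the reactant end of the path at ωB97M-V/def2-TZVP//B3LYP-D3(BJ)/def2-SVP in the gas phase that comes to 14.4 kcal/mol.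

Past the transition state, what does C3-C5 look like? 74% into the stretch of the path in which the bonds change, the electronic energy at B3LYP-D3(BJ)/def2-SVP in the gas phase stands at 1.6 kcal/mol below the minimum at the reactant end of the path; C3-C5 is 1.93 Å long (bond order 0.81).

At 74% of that stretch the path is not yet at its end: the energy there lies 37.1 kcal/mol above the minimum at the product end of the path. For the whole step I get a -38.7 kcal/mol reaction energy in electronic energy between the minima at the two ends of the path at B3LYP-D3(BJ)/def2-SVP in the gas phase. With the geometries unchanged, a better level, ωB97M-V/def2-TZVP, gives this step a reaction energy of -50.9 kcal/mol.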